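What has to be made and broken in `CCC[C:9]#[N+:5][S-:8].c1coc([CH:3]=[CH2:1])n1>>CCC[C:9]1=[N:5][S:8][CH2:1][C@H:3]1c1ncco1`? Two bonds have to form, C9-C3 and S8-C1. C3-C1 drops to a single bond. C9-N5, drawn triple on the left, is drawn double on the right. N5 and S8 are bonded on both sides of the arrow, and they carry formal charges on the left and none on the right. The propyl chain stays on C9 and the oxazole ring stays on C3. Once C9-C3 and S8-C1 stand, C9, N5, S8, C1 and C3 make a ring of five atoms.

The step drawn here, read from left to right, is a 1,3-dipolar cycloaddition of a nitrile sulfide to an alkene.

Any barrier for this step rests on a set of structures, so what are they? The saddle point and the minima on both sides were optimised at B3LYP-D3(BJ)/def2-SVP. The levels M06-2X/6-311+G(d,p) and ωB97X-D/def2-TZVP enter as single points on those geometries. Several things remain to be established. What does each change of level do to the barrier? How high is the barrier at each level? What is the reaction energy at each level? And what happens to the count if it starts from the two partners in contact?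

What follows is electronic energy at B3LYP-D3(BJ)/def2-SVP in the gas phase wherever nothing else is named, with each barrier counted from the separated molecules.

Take the change of level to the first of the two single-point levels. In electronic energy in the gas phase, the change from B3LYP-D3(BJ)/def2-SVP to M06-2X/6-311+G(d,p)//B3LYP-D3(BJ)/def2-SVP raises the barrier, counted from the separated molecules, by 4.6 kcal/mol. And the change to the second? In electronic energy in the gas phase, the change from B3LYP-D3(BJ)/def2-SVP to ωB97X-D/def2-TZVP//B3LYP-D3(BJ)/def2-SVP raises the barrier, counted from the separated molecules, by 6.5 kcal/mol.

A shift leaves the barriers themselves still to be stated. How high are they, level by level? With the saddle point and the minima on both sides kept as optimised at B3LYP-D3(BJ)/def2-SVP, the barrier in electronic energy above the separated molecules in the gas phase comes to 0.0 kcal/mol at B3LYP-D3(BJ)/def2-SVP, 4.6 kcal/mol at M06-2X/6-311+G(d,p) and 6.5 kcal/mol at ωB97X-D/def2-TZVP.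

Now the two ends of the step, each side relaxed and its molecules apart. How far does the product side lie from the reactant side? The first answer is a reaction energy of -40.4 kcal/mol in electronic energy between the separate, relaxed molecules of the two sides at B3LYP-D3(BJ)/def2-SVP in the gas phase. Next comes a reaction energy of -43.6 kcal/mol in electronic energy between the separate, relaxed molecules of the two sides at M06-2X/6-311+G(d,p)//B3LYP-D3(BJ)/def2-SVP in the gas phase. The last of the three is a reaction energy of -45.1 kcal/mol in electronic energy between the separate, relaxed molecules of the two sides at ωB97X-D/def2-TZVP//B3LYP-D3(BJ)/def2-SVP in the gas phase.

One question about the starting point remains. What is the height of the saddle point above the two partners in contact? The calculation finds a barrier in electronic energy above the complex of the two partners at B3LYP-D3(BJ)/def2-SVP in the gas phase that comes to 9.8 kcal/mol. Counted from the complex of the two partners the barrier in electronic energy at B3LYP-D3(BJ)/def2-SVP in the gas phase is 9.8 kcal/mol higher than counted from the separated molecules. Keep basis-set superposition in mind: with a double-zeta basis, partners that sit close use each other's basis functions, so the complex and the saddle point both come out a few kcal/mol too low relative to the separated molecules.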